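Let us put the two structures on the board, `C[C:1](N[NH:7][C:3](=O)O)=[O:2]` on the left and `C[C:1]1([O:2][C:3](=O)O)N[NH:7]1` on the right, and begin where the forecaster began. The forecaster pictured one intramolecular rearrangement in which the carboxyl carbon C3 would migrate from nitrogen to oxygen through a four-centre arrangement. The forecaster reasoned that the acetyl amide would give up its stabilisation once C1 became tetrahedral. It reasoned that the carbamic acid group would have to settle for weaker donation from an oxygen in place of the nitrogen lone pair. The forecaster argued that the small ring would be costly to close, and that a trigonal carbon partly bonded to two heteroatoms at once would be geometrically awkward. The forecaster thought that the methyl group would offer no help and that the hydroxyl group would be a spectator. From all this the forecaster concluded that the barrier should be very high. The forecaster judged that the product would be much less stable than the reactant, and it inferred that the saddle point should look like the product. The new ring bond was expected to be largely made and the new bond to oxygen to be well along.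

Now we read the drawing ourselves. N7 carries the carboxyl group through C3 and is joined to the other nitrogen, which is joined to C1. When N7-C1 forms, a three-membered ring of C1 and the two nitrogens closes. C3-O2 forms, N7-C3 breaks, and C1-O2 drops to a single bond. The atoms that do the work are C1, O2, C3 and N7.

We start with the geometry of the ring bond. The optimised saddle point has N7-C1 measuring 1.50 Å at the transition state, and we can set that beside N7-C1 measuring 1.42 Å at the product end of the path. On this distance, the blind forecast of 1.75 Å for N7-C1 at the transition state is 0.25 Å longer than the calculated value. Next we look across the ring of reacting atoms at the migrating carbon, where we find C3-O2 measuring 1.75 Å and N7-C3 measuring 1.63 Å. The forecast of 1.85 Å for C3-O2 is 0.10 Å longer than the calculated value and counts as a hit.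

How far has each bond come? For the bookkeeping, the charges are IAO charges and the bond orders are of Wiberg's kind, in the IAO basis, at B3LYP-D3(BJ)/def2-SVP. For the ring closure, N7-C1 has made 78% of its change in bond order at the transition state. For the two bonds at the migrating carbon, C3-O2 has made 44% of its change in bond order, and N7-C3 has made 43% of its change in bond order. Over the whole set, the three forming and breaking bonds have made 55% of their change in bond order on average. Regarding the place of the saddle point on the path, the blind forecast that the transition state would be late does not hold: the saddle point is central.

That leaves the height of the climb. Our convention on the board: the level is ωB97M-V/def2-TZVP//B3LYP-D3(BJ)/def2-SVP in the gas phase and the energies are given in electronic energy, unless something else is named; a barrier is counted from the minimum at the reactant end of the path. The two ends of the path are separated by a 34.5 kcal/mol reaction energy in electronic energy between the minima at the two ends of the path at ωB97M-V/def2-TZVP//B3LYP-D3(BJ)/def2-SVP in the gas phase. For the saddle point the calculation gives a barrier in electronic energy above the minimum at the reactant end of the path at ωB97M-V/def2-TZVP//B3LYP-D3(BJ)/def2-SVP in the gas phase that comes to 71.5 kcal/mol. As to that height, the blind forecast of 56.0 kcal/mol for the barrier in electronic energy above the minimum at the reactant end of the path at ωB97M-V/def2-TZVP//B3LYP-D3(BJ)/def2-SVP in the gas phase lies 15.5 kcal/mol under the calculated value.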